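I look at this: `c1(C[N:8](CCC2CCCCCC2)CCCC)c[nH]c2c1ccc(c2)C#N.[Br:2][CH2:1]C=C>>C=C[CH2:1][N@+:8](CCCC)(CCC1CCCCCC1)Cc1c[nH]c2cc(C#N)ccc12.[Br-:2]`. The forecaster pictured N8 attacking C1 from the back, with bromide leaving in one concerted act.

What happens here is a halide displacement at carbon by a tertiary amine.

I read the drawing for myself. N8 bears a butyl chain, a cycloheptylethyl chain and an indolylmethyl group. The indole ring carries a cyano group. In the allyl bromide, C1 carries Br2 and is joined to the vinyl group. Two bonds change: N8-C1 forms and C1-Br2 breaks. The left side shows two neutral molecules. The right side shows a cation and a bromide anion.

The forecaster reasoned that only the attraction between the two ions would stabilize the growing charge separation. The transition state should therefore be late and strongly polarized. The vinyl group should stabilize the nearly planar C1 in the transition structure. Bromide was thought to be a good leaving group. The three substituents on N8 should hinder the approach to C1. The forecaster judged that the unbranched carbon would limit that penalty. The forecaster thought the large alkyl groups would support the developing positive charge. The cyano group was thought to be too remote from N8 to matter much.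

The forecaster reasoned that joining two molecules would add a free-energy cost on top of the electronic barrier. Freezing the flexible chains should add further cost. The forecaster pictured C1-Br2 strongly stretched at the transition state. N8-C1 should be substantially formed there.

I turn to the calculation. The neural network potential OrbMol v2 produced both geometries and energies. I fix the setting: gas-phase free energy (Grimme's treatment of low modes, 298 K, 1 atm), with barriers measured from the separated molecules, unless noted.

I commit to the height of the climb. It comes out as a 35.6 kcal/mol barrier. The blind guess of 27.0 kcal/mol for the barrier came out 8.6 kcal/mol too low. The path was followed from a single initial conformer.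

Next I want the two changing bonds, one at a time. GFN2-xTB provided the Wiberg bond orders and the charges.

I take the bond that breaks. I note C1-Br2 measuring 1.96 Å in the path's first minimum. Beside that I set a C1-Br2 bond order of 0.47 in the transition structure and C1-Br2 measuring 2.53 Å at the saddle. The forecast of 2.55 Å for C1-Br2 ended up 0.02 Å too long.

I move to the bond that forms. I note N8-C1 of length 1.52 Å at the product end of the path. Beside that I set an N8-C1 bond order of 0.32 at the transition state and N8-C1 measuring 2.04 Å at the saddle point. The forecast of 2.08 Å for N8-C1 ended up 0.04 Å too long. The potential approximates ωB97M-V in def2-TZVPD.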